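`C[c:1]1nc[cH:2][n:3][n:8]1.CO[C:9]#[CH:7]`

Take C1-C9, C2-C7, C1-N8 and N3-C2: which of these four bonds have to be made, and which broken? You read that off the reaction as drawn, `C[c:1]1nc[cH:2][n:3][n:8]1.CO[C:9]#[CH:7]>>CO[c:9]1[c:1](C)nc[cH:2][cH:7]1.[N:3]#[N:8]`. As drawn, from left to right, this step is a Diels-Alder reaction of a triazine or pyridazine with an alkyne in which dinitrogen leaves in the same kinetic step. From the saddle point the path followed at this level leads down to the aromatic ring and dinitrogen and passes the bicyclic adduct's geometry without stopping at a minimum. What do you have on the left? One molecule is the triazine `C[c:1]1nc[cH:2][n:3][n:8]1`, a six-membered ring with three nitrogens. Going round it, you meet C1, an unlabelled nitrogen, an unlabelled carbon, C2, N3 and N8, and N8 closes the ring back to C1. The other molecule is the alkyne `[CH:7]#[C:9]OC`, with C9 triple-bonded to C7. And on the right? You find the pyridine `CO[c:9]1[cH:7][cH:2]cn[c:1]1C`, a six-membered ring with a single nitrogen, and dinitrogen `[N:3]#[N:8]`. C1-C9 is a new bond, between the carbon that carries the methyl group and the carbon that carries the methoxy group. C2-C7 is the other new bond, between two carbons that each carry one hydrogen. C1-N8 and N3-C2 break. N8-N3 is the triple bond of dinitrogen, and C9-C7 is a bond of the pyridine ring. Each reaction energy is taken between the separate, relaxed molecules of the two sides; all energies are electronic energies in the gas phase; both levels are run on one set of geometries, from B3LYP-D3(BJ)/def2-SVP. From B3LYP/def2-SVP to B3LYP-D3(BJ)/def2-SVP this step's reaction energy goes from -103.6 kcal/mol to -106.5 kcal/mol, a shift of -2.9 kcal/mol. Over 156 counted steps of this class, the median shift is -3.9 kcal/mol and eight of ten fall between -5.6 kcal/mol and -2.8 kcal/mol; this step, one of those counted, lies inside that span. With a further step of this class in hand, take 3.9 kcal/mol off its reaction energy at B3LYP/def2-SVP to estimate the one at B3LYP-D3(BJ)/def2-SVP, with a margin of 1.7 kcal/mol (how far the span above reaches from its median); it is the shift's spread that the margin measures: how near either level comes to the true value is another matter. This step by the rule: -103.6 kcal/mol less 3.9 kcal/mol comes to -107.5 kcal/mol; at B3LYP-D3(BJ)/def2-SVP the calculation gives -106.5 kcal/mol; 1.0 kcal/mol apart, inside the margin.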